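The groups around the reacting atoms can be read directly from `C[Si](C)(C)C[N+:6]([CH-:4][CH:3]=[CH2:8])=[CH2:7]>>C[Si](C)(C)C[N:6]1[CH:4]=[CH:3][CH2:8][CH2:7]1`. N6 bears a trimethylsilylmethyl group, whose silicon carries three methyl groups and is joined to N6 through one methylene carbon. N6 also stands between two further carbons: C7, a methylene end bound to N6 by a double bond, and C4, which carries one hydrogen and a vinyl group made of C3 and C8. The reactant is an open chain, neutral overall, with a formal positive charge on N6 and a formal negative charge on C4. C8, the far end of the vinyl group, is a methylene end as well and bears no substituent. The reaction joins these two methylene ends: the C7-C8 bond forms. In the same step N6-C7 drops to a single bond, C3-C8 drops to a single bond and C4-C3 rises to a double bond, and both formal charges disappear. The product is uncharged and holds a new five-membered ring of one nitrogen and four carbons. N6 now bears three single bonds, C4 and C3 one hydrogen each, and C7 and C8 two hydrogens each.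

Of this reaction's class 35 reactions are computed by us and summarised on a card (the numbers of one class's reactions, counted together); each is, as drawn, a 1,5-electrocyclisation of a C-vinyl azomethine ylide; without exception they start from an azomethine ylide with a CH2 end, a vinyl group as the only group on its other carbon and a carbon group other than methyl on nitrogen. The setting: electronic energy, ωB97M-V/def2-TZVP//B3LYP-D3(BJ)/def2-SVP, the gas phase; a barrier is measured from the minimum at the reactant end of the path. Half of the card's barriers lie under 8.1 kcal/mol, half over it; the middle eight tenths reach from 7.6 kcal/mol to 9.4 kcal/mol. On its own members, one left out at a time, the card's estimate errs by 0.8 kcal/mol on the mean and stays within two kcal/mol for 89% of them. For this reaction the estimate, the median of the other members, is 8.1 kcal/mol. This reaction's calculated barrier is 11.0 kcal/mol. The range of eight in ten of the card's barriers has this one over its upper end. The estimate stands 2.9 kcal/mol too low, which is larger than the 0.8 kcal/mol that the card errs by on the mean. At the saddle point, for C7-C8 the card's middle eight tenths run from 2.46 Å to 2.52 Å, the card's estimate is 2.49 Å, the calculated length 2.41 Å.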